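What could anyone see before the calculation? A forecaster here had the drawing of the step, the bonds that change, the level of theory and the medium, and no number of the calculation. The drawing is this: `c1ccc([C:6]#[N+:1][S-:8])cc1.CC(C)C[C:3]#[CH:5]>>CC(C)C[c:3]1[c:6](-c2ccccc2)[n:1][s:8][cH:5]1`. The step drawn here, read from left to right, is a 1,3-dipolar cycloaddition of a nitrile sulfide to an alkyne. Partner A is `[S-:8][N+:1]#[C:6]c1ccccc1`, which bears N1, C6 and S8, and partner B is `[CH:5]#[C:3]CC(C)C`, which bears C3 and C5.

Start with what the structures show. C6 bears the phenyl ring and a triple bond to N1, and N1 is bonded to S8. N1 carries a formal positive charge and S8 a formal negative one. C3 bears the isobutyl group and C5 a hydrogen, with a triple bond between them. Two bonds form, C6-C3 and S8-C5. The product holds a five-membered ring.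

What has to be known? How high the barrier is, how long the two forming bonds are at the saddle point, and where on the path that point lies.

The forecaster thought partner A a reactive molecule, and it reasoned that the barrier should stay low. The forecaster expected the phenyl ring on C6 to lend partner A some stabilization, and it reasoned that the step would still need some climb. The forecaster argued from the size of sulfur. It reasoned that sulfur forms long bonds, so S8-C5 should stand at a greater distance than C6-C3 even at comparable progress. The forecaster concluded that a low barrier and a strongly exothermic ring closure should place the saddle point early.

Now the calculation. How many stages does the path have? The path runs in one stage, through a saddle point with a single imaginary frequency of 400i cm-1. C6-C3 makes up 76% of the stretching of the two forming bonds in the imaginary mode, and S8-C5 makes up 24% of the stretching of the two forming bonds in the imaginary mode.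

What does it cost to reach that saddle point? A convention comes before any energy: unless the sentence names something else, read every energy as electronic energy at ωB97M-V/def2-TZVP on geometries from B3LYP-D3(BJ)/def2-SVP in the gas phase and every barrier as measured from the complex of the two partners. The climb comes out as a barrier that comes to 19.5 kcal/mol in electronic energy above the complex of the two partners at ωB97M-V/def2-TZVP//B3LYP-D3(BJ)/def2-SVP in the gas phase. The blind forecast of 12.0 kcal/mol for the barrier in electronic energy above the complex of the two partners at ωB97M-V/def2-TZVP//B3LYP-D3(BJ)/def2-SVP in the gas phase was 7.5 kcal/mol too low. The whole step comes to a reaction energy of -76.8 kcal/mol in electronic energy between the minima at the two ends of the path at ωB97M-V/def2-TZVP//B3LYP-D3(BJ)/def2-SVP in the gas phase.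

Which pair of frontier orbitals lies closer? Partner A has the HOMO of partner A at -5.7 eV at B3LYP-D3(BJ)/def2-SVP and the LUMO of partner A at -1.9 eV at B3LYP-D3(BJ)/def2-SVP. Partner B has the HOMO of partner B at -7.3 eV at B3LYP-D3(BJ)/def2-SVP and the LUMO of partner B at 1.0 eV at B3LYP-D3(BJ)/def2-SVP. The gap from the HOMO of partner B to the LUMO of partner A at B3LYP-D3(BJ)/def2-SVP, 5.3 eV, is smaller than the gap from the HOMO of partner A to the LUMO of partner B at B3LYP-D3(BJ)/def2-SVP, 6.8 eV.

How long are the forming bonds at the saddle point? The optimised structure has C6-C3 at 2.34 Å at the transition state. The forecast of 2.25 Å for C6-C3 was 0.09 Å too short, which counts as a hit. The sulfur end of the new ring shows S8-C5 at 2.64 Å. The forecast of 2.45 Å for S8-C5 was 0.19 Å too short. The finished ring has C6-C3 at 1.45 Å at the product end of the path and S8-C5 at 1.72 Å.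

How far have the bonds come at the saddle point? That question needs a measure: by bond order is meant the Wiberg bond order in the IAO basis, by charge the IAO charge, at B3LYP-D3(BJ)/def2-SVP. The two new bonds show a bond order of 0.23 for C6-C3 at the transition state and a bond order of 0.27 for S8-C5. The two old multiple bonds show a bond order of 2.16 for C6-N1 and a bond order of 2.58 for C3-C5. What happens to the charge on sulfur? The calculation has -0.10 e on S8 at the reactant end of the path and 0.05 e on S8 at the transition state. C6-C3 stands at 19% of its change in bond order, and S8-C5 stands at 22% of its change in bond order. At the transition state, S8-C5 and C6-C3 are about equally far along, with a synchronicity of 0.94 at the transition state. The two forming bonds have made 21% of their change in bond order on average at the transition state. The blind forecast that the transition state would be early holds: the saddle point is early.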